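Study note, the reaction as drawn: `COC(=O)c1ccc([C:3]2=[CH:7][C:5](=O)[C@@H:8]2C)cc1>>COC(=O)c1ccc(/[C:3]([CH:7]=[C:5]=O)=[CH:8]\C)cc1`. As drawn, from left to right, this step is an electrocyclic ring opening of a cyclobutenone to a vinylketene.

On seeing these structures, the forecaster thought of the four-membered ring: opening it should come much cheaper than cutting the same bond in an open-chain analogue.

Read off the drawing, the ring is C3, C7, C5 and C8. C3 carries the aryl group with the ester in the para position. C5 is the ring carbonyl carbon. C8 carries the methyl group and one hydrogen. C3 and C7 share the ring double bond. C5-C8 breaks. C5-C7 rises to a double bond, C3-C8 rises to a double bond, and C7-C3 drops to a single bond. The ring is cut once, so its four carbons stay in one chain, with the carbonyl oxygen at the end of a ketene unit on C5.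

The forecaster reasoned that the electrons of the breaking bond would flow into a conjugated ketene system. It argued that this ketene would be relatively low in energy. The release of the four-membered ring and the gain of the ketene should pay for the cleavage. The aryl group on C3 should conjugate with the developing pi system, and it should take the barrier down a little. The carbonyl at C5 should weaken the breaking bond through polarization. The forecaster judged that these effects would fix a figure for the barrier. It pictured the breaking bond at the transition state as stretched yet unbroken, and it judged the geometry to sit about midway between closed ring and open ketene.

Now for the energies. Barriers are counted from the reactant at its lowest located minimum; unless something else is named they are given in free energy (harmonic, 1 M), in the gas phase, at M06-2X/def2-TZVP//B3LYP-D3(BJ)/def2-SVP. The overall balance of the step is a reaction energy in free energy (harmonic, 1 M) between the separate, relaxed molecules of the two sides at M06-2X/def2-TZVP//B3LYP-D3(BJ)/def2-SVP in the gas phase that comes to -2.3 kcal/mol. A note on the continuum models: going from the gas phase to the SMD (solvation model based on density) continuum model of toluene at B3LYP-D3(BJ)/def2-SVP, in electronic energy, raises the barrier, counted from the reactant at its lowest located minimum, by 1.4 kcal/mol, and going from the gas phase to the SMD (solvation model based on density) continuum model of acetonitrile at B3LYP-D3(BJ)/def2-SVP, in electronic energy, raises the barrier, counted from the reactant at its lowest located minimum, by 2.3 kcal/mol. As for the height of the climb, level by level, the barrier in free energy (harmonic, 1 M) above the reactant at its lowest located minimum in the gas phase, always with the saddle point and the minima on both sides as optimised at B3LYP-D3(BJ)/def2-SVP, comes to 23.4 kcal/mol at B3LYP-D3(BJ)/def2-SVP, 23.7 kcal/mol at B3LYP-D3(BJ)/6-31G(d), 22.1 kcal/mol at B3LYP-D3(BJ)/def2-TZVP, 27.3 kcal/mol at ωB97X-D/6-311+G(d,p) and 25.3 kcal/mol at M06-2X/def2-TZVP. The blind forecast of 26.0 kcal/mol for the barrier in free energy (harmonic, 1 M) above the reactant at its lowest located minimum at M06-2X/def2-TZVP//B3LYP-D3(BJ)/def2-SVP in the gas phase came out 0.7 kcal/mol too high, which counts as a hit.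

Next comes the saddle point itself, which has a single imaginary frequency of 575i cm-1. The breaking ring bond is the length to look at: the path starts with C5-C8 measuring 1.57 Å at the reactant end of the path and arrives at C5-C8 measuring 2.09 Å at the transition state. The forecast of 2.15 Å for C5-C8 came out 0.06 Å too long, which counts as a hit.

Now the electrons. Bond orders are Wiberg bond orders in the IAO basis and charges are IAO charges, at B3LYP-D3(BJ)/def2-SVP. At one end of the breaking bond the path shows C5 with a charge of 0.37 e at the reactant end of the path and C5 with a charge of 0.39 e at the transition state. At the other end stands C8 with a charge of -0.15 e at the reactant end of the path, and then C8 with a charge of -0.20 e at the transition state.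

How far have the bonds come? The saddle point carries C5-C8 with a bond order of 0.43. Around it lie C5-C7 with a bond order of 1.35, C3-C8 with a bond order of 1.29 and C7-C3 with a bond order of 1.34. For the breaking bond, C5-C8 has covered 56% of the way to its product bond order. Along the path the bonds change in one stage. The blind forecast that the transition state would be central holds: the saddle point is central.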